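Take the groups on and next to the reacting atoms from the drawing: `CCc1cccc[c:1]1[O:3]/[C:2](C)=[N:5]/C>>CCc1cccc[c:1]1[N:5](C)[C:2](C)=[O:3]`. The step drawn here, read from left to right, is a Chapman rearrangement.

The starting molecule is an aryl imidate, built on a six-membered benzene ring. One ring carbon, C1, carries O3. One ring neighbour of C1 carries an ethyl group, and the other ring neighbour carries a hydrogen, so the oxygen and the ethyl group stand on adjacent ring carbons. O3 has two bonds, one to C1 and one to C2, and it links the ring to the rest of the chain. C2 has three neighbours: O3 by a single bond, N5 by a double bond, and a methyl group. N5 carries a methyl group of its own and has no bond to the ring. No atom in the drawing has a formal charge.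

The arrow joins two isomers: one molecule goes in, one comes out, and no atom is gained or lost. The changes are confined to C1, C2, O3 and N5. C1-O3 breaks and C1-N5 forms in the same step, so the ring carbon C1 trades its oxygen for a nitrogen. C2-N5 drops to a single bond, and O3-C2 rises to a double bond. C2 is bonded to both O3 and N5 on each side of the arrow. The ethyl group, both methyl groups and the other ring carbons have no bond that changes.

What is new in the product, `CCc1cccc[c:1]1[N:5](C)[C:2](C)=[O:3]`, is a tertiary amide on the ring: N5 bears three carbons, namely C1, C2 and its methyl group, and C2 now bears a carbonyl oxygen, O3.

In this class one molecule passes through the saddle point; level, geometries and harmonic frequencies: B3LYP-D3(BJ)/def2-SVP; an ideal gas, 298.15 K, 1 atm; barriers count from the reactant at its lowest located minimum. Added here are the changes in zero-point energy and thermal enthalpy and the entropy term, which is minus the temperature times the change in entropy. 41.2 kcal/mol in electronic energy, 39.9 kcal/mol in free energy: a correction of -1.3 kcal/mol. Four in five of 127 counted reactions of the class show a correction from -1.7 kcal/mol to -0.5 kcal/mol, median -1.0 kcal/mol; here it lies inside that range. What to try on a further reaction of the class: take off 1.0 kcal/mol, allow a margin of 0.7 kcal/mol; at least four cases in five stayed inside that. 41.2 kcal/mol less 1.0 kcal/mol leaves 40.2 kcal/mol; computed: 39.9 kcal/mol; the gap, 0.3 kcal/mol, lies inside the margin.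

How often such an estimate holds was counted on some computed cases of the class; for further cases it may hold less often.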